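The reaction is `CC1(O)[CH2:4][CH:6]1[OH:2].[H]/[N:9]=[CH:8]\C>>CC(O)([CH2:4][CH:8](C)[NH2:9])[CH:6]=[O:2]`. In the first molecule, three carbon atoms form a three-membered ring. C6 is a ring carbon that carries the hydroxyl group O2-H2, its neighbour C4 is the methylene carbon of the ring, and the third ring carbon bears a methyl group and a second hydroxyl group. In the partner, C8 bears a methyl group and is double-bonded to N9, and N9 carries one hydrogen.

Reading across the arrow, C4-C6 breaks and the ring opens. C8-C4 forms, joining the methylene carbon to C8. H2 passes from oxygen to nitrogen: O2-H2 breaks and N9-H2 forms. C6-O2 rises to a double bond, and C6 becomes an aldehyde carbon. C8-N9 drops to a single bond, and C8 ends up with an amino group. At the saddle point the reacting atoms form a ring of six atoms.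

The saddle point and the minima on both sides were optimised at B3LYP-D3(BJ)/def2-SVP, and each other level here is a single point on those structures. How high is the barrier of this step, and how far does the number differ from level to level? Energies are given in electronic energy at B3LYP-D3(BJ)/def2-SVP in the gas phase, unless something else is named, and a barrier is counted from the separated molecules.

Computed on those structures, going from B3LYP-D3(BJ)/def2-SVP to B3LYP/def2-SVP//B3LYP-D3(BJ)/def2-SVP, in electronic energy in the gas phase, raises the barrier, counted from the separated molecules, by 6.0 kcal/mol. For the other single point, the computed result is that going from B3LYP-D3(BJ)/def2-SVP to ωB97M-V/def2-TZVP//B3LYP-D3(BJ)/def2-SVP, in electronic energy in the gas phase, raises the barrier, counted from the separated molecules, by 9.1 kcal/mol.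

Now the barriers themselves. In the calculation, keeping the structures of the saddle point and of the minima on both sides as B3LYP-D3(BJ)/def2-SVP gave them, the barrier in electronic energy above the separated molecules in the gas phase is 15.7 kcal/mol at B3LYP-D3(BJ)/def2-SVP, 21.7 kcal/mol at B3LYP/def2-SVP and 24.8 kcal/mol at ωB97M-V/def2-TZVP.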